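The methyl member as drawn: `CC1(C)C[C@H:4]2[C:9](=O)[O:8][C@@H:1]1[CH:7]=[CH:5]2>>O=[C:9]=[O:8].CC1(C)C[CH:4]=[CH:5][CH:7]=[CH:1]1`. The dimethylcarbamoyl member as drawn: `CN(C)C(=O)[C@]1(C)C[C@H:4]2[C:9](=O)[O:8][C@@H:1]1[CH:7]=[CH:5]2>>O=[C:9]=[O:8].CN(C)C(=O)[C@]1(C)C[CH:4]=[CH:5][CH:7]=[CH:1]1`. Taken from left to right as drawn, each of the two reactions is a retro-Diels-Alder loss of carbon dioxide from the bicyclic adduct of a 2-pyrone and an alkene.

The single change between the two structures is one group: the methyl member carries two methyl groups on one ring carbon, and in the dimethylcarbamoyl member a dimethylcarbamoyl group replaces one of these methyl groups. On the left-hand side of each reaction stands one bicyclic molecule with bridgeheads C1 and C4. Three bridges of two atoms each link them: C7 and C5 joined by a double bond, O8 and the carbonyl carbon C9, and the substituted carbon with a methylene. On the right-hand side stand two molecules, carbon dioxide and a six-membered ring with two carbon-carbon double bonds. C9 and O8 make up the carbon dioxide. In both reactions C4-C9 breaks and C1-O8 breaks. C4-C5 rises to a double bond, C7-C1 rises to a double bond, and O8-C9 rises to a double bond. C5-C7 drops to a single bond. On the left-hand side the changed group stands on the substituted carbon, which is bonded to the bridgehead C1, with the methylene between that carbon and C4. On the right-hand side the substituted carbon is again bonded to C1, now a doubly bonded ring atom, and the methylene again links it to C4.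

A reaction energy is, for both members, the difference between the separate, relaxed molecules of the two sides, left-hand side subtracted from right-hand side; reaction energies are ranked with their signs, the more negative being the lower, and not ranked at 1.0 kcal/mol or less apart; at neither level is a structure relaxed again: reactants and products stand as optimised at B3LYP-D3(BJ)/def2-SVP; the four reaction energies are electronic energies, computed for the gas phase. At M06-2X/def2-TZVP, -3.0 kcal/mol is computed as the reaction energy of the methyl member, -1.9 kcal/mol as that of the dimethylcarbamoyl member; the difference comes to 1.1 kcal/mol, and the lower value belongs to the methyl member. At ωB97M-V/def2-TZVP the methyl member shows a reaction energy of -1.6 kcal/mol, the dimethylcarbamoyl member one of -0.5 kcal/mol; the two differ by 1.1 kcal/mol, with the methyl member the lower. The dimethylcarbamoyl member's reaction energy less the methyl member's equals the energy of an exchange on paper, in which the dimethylcarbamoyl member's reaction runs forwards and the methyl member's backwards. The step from M06-2X/def2-TZVP to ωB97M-V/def2-TZVP changes the reaction energy of the methyl member by +1.4 kcal/mol and that of the dimethylcarbamoyl member by +1.4 kcal/mol: the difference stays at +1.1 kcal/mol, the same to the tenth. In this class, where 115 pairs of 117 reactions are counted, the median shift of a reaction energy is 1.5 kcal/mol in size, the median change of a difference 0.2 kcal/mol; eight in ten differences change by 0.4 kcal/mol or less; of 62 pairs with a lower member at M06-2X/def2-TZVP, that member is still the lower at ωB97M-V/def2-TZVP in 58, the other one in none, and the call is too close in 4; this pair is one of the pairs counted for the class. Given a further pair from this class, the difference at M06-2X/def2-TZVP serves as the estimate at ωB97M-V/def2-TZVP, to within 0.4 kcal/mol eight times out of ten; of the 62 ranked pairs the ranking survives in 58; single reaction energies are shifted at least twice as much, 1.5 kcal/mol against 0.2 kcal/mol in the median; the accuracy of either level is not what these counts test. The rule holds exactly here: the difference is the same to the tenth at both settings; the methyl member stays the lower member, at M06-2X/def2-TZVP and at ωB97M-V/def2-TZVP.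

How often such an estimate holds was counted on some computed cases of the class; for further cases it may hold less often.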